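Trust only what the drawing shows, and start there. In `C[Se:1]C1CC1` the selenium atom Se1 carries a methyl group and a cyclopropyl ring. In `Clc1ccc([C:3](=[O:5])[O:2][OH:9])cc1` a chlorine-bearing benzene ring holds the carbon C3; C3 carries the oxygen O5 by a double bond and the oxygen O2 by a single bond, O2 is joined to O9, and O9 bears the hydrogen H9. So O9 sits between O2 and H9, and O5 and O2 share C3.

The whole step as drawn is `C[Se:1]C1CC1.Clc1ccc([C:3](=[O:5])[O:2][OH:9])cc1>>C[Se@:1](C1CC1)=[O:9].Clc1ccc([C:3]([OH:5])=[O:2])cc1`. As drawn, from left to right, this step is an oxidation of a selenide to the selenoxide by a peracid. Compare the two sides atom by atom. Se1-O9 forms. O9-O2 breaks. O9-H9 breaks, and H9-O5 forms. C3 keeps both O2 and O5, yet the two oxygens trade roles: O2-C3 rises to a double bond and C3-O5 drops to a single bond. Two bonds form and two break, with O9 passing to Se1 and H9 passing to O5.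

Two conventions come in here. Unless something else is named, an energy here is an electronic energy at B3LYP-D3(BJ)/def2-SVP in the gas phase and a barrier is counted from the complex of the two partners. Also, the bond orders are of Wiberg's kind, in the IAO basis.

With that settled, the doubts can go to the atoms. How far does O9 stand from Se1 and from O2 at the opening of the stretch in which the bonds change? Once 1% of the stretch of the path in which the bonds change lies behind, the electronic energy at B3LYP-D3(BJ)/def2-SVP in the gas phase has come to 5.7 kcal/mol above the complex of the two partners; Se1-O9 measures 2.64 Å (bond order 0.11), H9-O5 measures 1.82 Å (0.08), O9-H9 measures 0.99 Å (0.76), O9-O2 measures 1.49 Å (0.87).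

And the saddle point itself: where does the transition state lie? The transition state lies at 23% of the stretch of the path in which the bonds change. How high is it? The calculation gives an 8.1 kcal/mol barrier above the complex of the two partners, in electronic energy at B3LYP-D3(BJ)/def2-SVP in the gas phase. Beside that stands a 15.3 kcal/mol barrier above the complex of the two partners, in electronic energy at ωB97M-V/def2-TZVP//B3LYP-D3(BJ)/def2-SVP in the gas phase.

How much of the change in bond order has that point seen, taken over all four bonds? The four forming and breaking bonds have made 18% of their change in bond order at the transition state, on average: by that measure (under 40% early, over 60% late) it is early; where it lies on the way, in per cent of the stretch, is another measure. Which of the two bonds on O9 has moved on there, O9-O2 or O9-H9? O9-O2 is further along than O9-H9 at the transition state. And Se1-O9 against O9-H9? At the transition state, O9-H9 is less advanced than Se1-O9.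

Turn from that one point to the whole path. The path runs in one stage. Do the bonds change together or one after the other? Along the path O9-O2 changes before O9-H9, and along the path Se1-O9 changes before H9-O5. And what of H9, on its way from O9 to O5? Along the path H9-O5 and O9-H9 change together.

What numbers stand behind this for O9 and its neighbours Se1 and O2? O9-O2 is half changed at 34% of the stretch of the path in which the bonds change, and Se1-O9 is half changed at 43% of that stretch. And for H9? O9-H9 is half changed at 93% of that stretch, and H9-O5 is half changed at 91% of that stretch.

A closing check: inspect H9 and its neighbours O9 and O5. Once 99% of the stretch of the path in which the bonds change lies behind, the electronic energy at B3LYP-D3(BJ)/def2-SVP in the gas phase has come to 19.3 kcal/mol below the complex of the two partners; Se1-O9 measures 1.74 Å (bond order 1.06), H9-O5 measures 1.10 Å (0.60), O9-H9 measures 1.46 Å (0.26), O9-O2 measures 2.40 Å (0.02).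

Careful: the point at 99% of that stretch is not the path's end: its energy stands 22.0 kcal/mol above the minimum at the product end of the path. The step comes to a -41.3 kcal/mol reaction energy between the minima at the two ends of the path, in electronic energy at B3LYP-D3(BJ)/def2-SVP in the gas phase.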